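Trifluoromethyl member: `C[C:6](C(F)(F)F)=[CH2:5].Fc1c(F)c(F)c([C:3](=[O:4])[O:1][OH:9])c(F)c1F>>C[C@@:6]1(C(F)(F)F)[CH2:5][O:9]1.Fc1c(F)c(F)c([C:3]([OH:4])=[O:1])c(F)c1F`. Hydroxymethyl member: `C[C:6](CO)=[CH2:5].Fc1c(F)c(F)c([C:3](=[O:4])[O:1][OH:9])c(F)c1F>>C[C@:6]1(CO)[CH2:5][O:9]1.Fc1c(F)c(F)c([C:3]([OH:4])=[O:1])c(F)c1F`. One class holds both reactions shown: taken from left to right as drawn, either one is an epoxidation of an alkene by a peracid (the Prilezhaev reaction).

One group is swapped between the two structures: the trifluoromethyl member has a trifluoromethyl group on C6, the hydroxymethyl member has a hydroxymethyl group there. Left-hand side of each: an alkene with a C5-C6 double bond, C5 being the terminal methylene and C6 also bearing a methyl group, plus the same peracid, in which a pentafluorophenyl ring holds C3, with O4 as the carbonyl oxygen and O1 bonded to O9, which carries H9. Right-hand side of each: an epoxide, a three-membered ring of C5, C6 and O9, plus pentafluorobenzoic acid. Three bonds form: C5-O9 and C6-O9 close the ring, and H9-O4 is the new bond of the acid's hydroxyl group. Two break: O9-H9 and O9-O1. Note for later: C5-C6 drops to a single bond, C3-O4 drops to a single bond, and O1-C3 rises to a double bond, so O1 is the carbonyl oxygen of the acid on the right. The changed group is bonded to C6 on both sides, directly on an atom whose bonds change: an alkene carbon on the left, a ring carbon of the epoxide on the right.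

The four numbers rest on the structures optimised at B3LYP-D3(BJ)/def2-SVP; what is compared throughout is the electronic reaction energy in the gas phase; for both members the reaction energy is taken between the separate, relaxed molecules of the two sides, right-hand side less left-hand side; two reaction energies within 1.0 kcal/mol of each other are too close to call; otherwise the more negative one is named as the lower. The trifluoromethyl member has a reaction energy of -49.6 kcal/mol at B3LYP-D3(BJ)/def2-SVP, the hydroxymethyl member one of -53.7 kcal/mol, so that the hydroxymethyl member lies 4.1 kcal/mol lower. The reaction energies at ωB97M-V/def2-TZVP are -51.2 kcal/mol (the trifluoromethyl member) and -54.8 kcal/mol (the hydroxymethyl member); the difference comes to 3.6 kcal/mol, and the lower value belongs to the hydroxymethyl member. The difference, the hydroxymethyl member's reaction energy less the trifluoromethyl member's, is itself a reaction energy: that of a formal exchange, the hydroxymethyl member's reaction run forwards and the trifluoromethyl member's run backwards. As the level changes, the trifluoromethyl member's reaction energy shifts by -1.6 kcal/mol, the hydroxymethyl member's by -1.1 kcal/mol; the difference was -4.1 kcal/mol and becomes -3.6 kcal/mol: a change of 0.5 kcal/mol. Within the class (570 counted pairs from 412 reactions), signs aside, the median is 1.8 kcal/mol for a reaction energy's shift and 0.2 kcal/mol for a difference's change, and 0.5 kcal/mol bounds the change in eight pairs out of ten; of 314 pairs with a lower member at B3LYP-D3(BJ)/def2-SVP, that member is still the lower at ωB97M-V/def2-TZVP in 289, the other one in none, and the call is too close in 25; this pair was itself counted. For one more pair from the class, the difference at ωB97M-V/def2-TZVP can be put equal to the one at B3LYP-D3(BJ)/def2-SVP, a rule that is off by 0.5 kcal/mol or less eight times out of ten; in 289 of the 314 ranked pairs the lower member stays the same; single reaction energies are shifted at least twice as much, 1.8 kcal/mol against 0.2 kcal/mol in the median; agreement between the two settings is counted; the accuracy of either level is a separate matter. For this pair the rule is off by 0.5 kcal/mol, a miss within the 0.5 kcal/mol that covers eight pairs in ten; the ranking is the same both times: the hydroxymethyl member lies lower at B3LYP-D3(BJ)/def2-SVP and at ωB97M-V/def2-TZVP.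

How often such an estimate holds was counted on some computed cases of the class; for further cases it may hold less often.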